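I start with what is drawn. The reactant is `N[C:4]1([CH:5]=[C:2]=[O:7])NN[C:3]1=O`. It holds a ring of four atoms: C4, two nitrogens that each carry a hydrogen, and the carbonyl carbon C3. C4 bears two further groups. One is an amino group. The other is a ketene arm, in which C5 is joined to C4, C2 is joined to C5, and O7 ends the chain. The product is `N[c:4]1[nH][nH][c:3](=O)[c:2](=[O:7])[cH:5]1`, a ring of six atoms with two neighbouring carbonyl groups.

Now the bonds. C3-C4 breaks. C3-C2 forms. The carbonyl carbon C3 therefore moves from C4 to the middle carbon of the ketene arm, and C5 and C2 enter the ring. C2-C5 drops to a single bond. C4-C5 rises to a double bond. The reacting atoms C3, C4, C5 and C2 form a ring of four atoms at the transition state.

What would one expect from the structures alone? The forecaster reasoned that the small ring pushes the system toward opening. It thought that the ring nitrogen next to C3 could support positive character at C3 as the old bond stretches. It reasoned that C4 could carry the matching negative character through its amino group and the ketene arm, but it was mistaken about the amino group, which is a π donor, not a π acceptor. The forecaster concluded that the support gathers around the breaking bond, so C3-C4 should change before C3-C2. It expected no intermediate, since the arm was thought to keep C3 near C2 throughout. The path should then run in one stage through a single transition state. The forecaster judged that the barrier would be moderate, and that the transition state would be central.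

Now I walk the path. I fix my conventions: unless something else is named, an energy here is an electronic energy at B3LYP-D3(BJ)/def2-SVP in the gas phase, and a barrier is counted from the minimum at the reactant end of the path. One more convention: by bond order is meant the Wiberg bond order in the IAO basis, by charge the IAO charge.

I look at the two bonds on C3 on the way to the top. In the calculation, at 25% of the stretch of the path in which the bonds change the electronic energy at B3LYP-D3(BJ)/def2-SVP in the gas phase is 20.1 kcal/mol above the minimum at the reactant end of the path, with C3-C2 at 2.54 Å (bond order 0.05), C3-C4 at 1.95 Å (0.59).

Where is the top? The computed path shows that the transition state comes at 48% of the stretch of the path in which the bonds change. Its height is my next question. The climb comes out as a barrier of 29.6 kcal/mol in electronic energy above the minimum at the reactant end of the path at B3LYP-D3(BJ)/def2-SVP in the gas phase. A single-point energy on the same geometries yields a barrier of 37.8 kcal/mol in electronic energy above the minimum at the reactant end of the path at ωB97M-V/def2-TZVP//B3LYP-D3(BJ)/def2-SVP in the gas phase. On the height: the blind forecast of 24.0 kcal/mol for the barrier in electronic energy above the minimum at the reactant end of the path at B3LYP-D3(BJ)/def2-SVP in the gas phase was 5.6 kcal/mol too low.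

As for the place of the saddle point, the blind forecast that the transition state would be central holds: judged by how far the bond changes have come, the transition state is central.

I move on to the product side and look at the same two bonds again. There, at 74% of the stretch of the path in which the bonds change the electronic energy at B3LYP-D3(BJ)/def2-SVP in the gas phase is 13.2 kcal/mol above the minimum at the reactant end of the path, with C3-C2 at 1.96 Å (bond order 0.63), C3-C4 at 2.41 Å (0.02).

How are the two changes spread over the path? For the old bond, C3-C4 reaches half of its change at 38% of the stretch of the path in which the bonds change. For the new bond, C3-C2 reaches half of its change at 61% of that stretch. Turning to the sequence: the blind forecast that C3-C4 would change before C3-C2 along the path has the numbers leaning in its favour: they put C3-C4 ahead, though not by enough on every measure for a firm call.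

What remains is the number of stages. The forecast that the path would run in one stage holds: along the path the bonds change in one stage.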